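The bonds to make, read from the labels in `N#C[C:9]#[N+:5][O-:1].COC(=O)[C:4]1=[CH:3]CCC1=O>>COC(=O)[C@@:4]12C(=O)CC[C@@H:3]1[C:9](C#N)=[N:5][O:1]2`, are C9-C3 and O1-C4. As drawn, from left to right, this step is a 1,3-dipolar cycloaddition of a nitrile oxide to an alkene. On the break side stands multiple bonding: C3-C4 drops to a single bond, and C9-N5, drawn triple on the left, is drawn double on the right.

In the nitrile oxide `N#C[C:9]#[N+:5][O-:1]`, C9 carries the cyano group and a triple bond to N5; N5 bears a formal plus charge and O1, bonded to N5, a formal minus charge. The alkene `COC(=O)[C:4]1=[CH:3]CCC1=O` is a five-membered carbon ring that holds a ketone carbonyl and the double bond C3-C4. C4 bears the methyl ester group and is bonded directly to the ketone carbon. C3 bears one hydrogen, and two methylene groups link it to the ketone carbon.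

The product `COC(=O)[C@:4]12[O:1][N:5]=[C:9](C#N)[C@H:3]1CCC2=O` has two five-membered rings that share C3-C4. One is the carbon ring of the alkene. The other is new and runs through C3, C4, O1, N5 and C9. C4 has bonds to O1, C3, the ketone carbon and the ester carbon, and it carries no hydrogen. C3 has bonds to C9, C4, a methylene carbon and its hydrogen. C9 bears the cyano group and is double-bonded to N5. N5 and O1 are neutral on the product side. C3 and C4 are both stereocentres, each drawn with a defined configuration.

Only the level of the energy changes: the geometries are those of B3LYP-D3(BJ)/def2-SVP; electronic energies in the gas phase are used throughout; a reaction energy is the difference between the separate, relaxed molecules of the two sides. This step's reaction energy reads -39.9 kcal/mol at M06-2X/def2-TZVP and -44.8 kcal/mol at ωB97M-V/def2-TZVP; the shift is -4.9 kcal/mol. Over 1,539 counted steps of this class, the median shift is -4.3 kcal/mol, with eight of ten between -5.1 kcal/mol and -3.3 kcal/mol; this step is among those counted and lies inside that span. Given a further step of the class, the estimate of the reaction energy at ωB97M-V/def2-TZVP is the value at M06-2X/def2-TZVP less 4.3 kcal/mol, usually to within 1.0 kcal/mol, that span's farthest reach from its median; the margin tells how well the one level can stand in for the other in this class, not how accurate either is. Applied to this step, the rule turns -39.9 kcal/mol into -44.2 kcal/mol (less 4.3 kcal/mol), where ωB97M-V/def2-TZVP gives -44.8 kcal/mol; 0.6 kcal/mol apart, inside the margin.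

How often such an estimate holds was counted on some computed cases of the class; for further cases it may hold less often.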